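Which bonds have to be made, and which broken, when you read this reaction, `COC(=O)[C:7]#[N+:5][N-:2]C.C[C:3]#[CH:6]>>COC(=O)[c:7]1[n:5][n:2](C)[cH:6][c:3]1C`?

The step drawn here, read from left to right, is a 1,3-dipolar cycloaddition of a nitrile imine to an alkyne.

Two bonds form, C7-C3 and N2-C6, and no atom loses a partner. What do you find at the reacting atoms? The nitrile imine is a chain of three atoms, C7, N5 and N2. C7 is triply bonded to N5 and bears a methyl ester group. N5 carries the positive formal charge. N2 carries the negative formal charge and bears a methyl group. And the alkyne? It is propyne, whose triple bond joins C3 and C6; C3 bears a methyl group, and C6 bears a hydrogen. What do you draw on the right? C7, N5, N2, C6 and C3 make up a five-membered ring with no formal charges, and the triple bonds C7-N5 and C3-C6 of the two reactants are both ring bonds there. The ester group on C7 and the methyl group on C3 stand on neighbouring ring atoms, as do the methyl group on N2 and the hydrogen on C6.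

The level is B3LYP-D3(BJ)/def2-SVP throughout, and the kind of energy is electronic; the zero of every barrier is the separated molecules; nothing was optimised in a solvent model: the gas-phase geometries are kept, and the energy in such a model is computed on them as they are.

For this step a barrier of 5.6 kcal/mol in the gas phase stands beside one of 7.1 kcal/mol in a conductor-like polarizable continuum model of toluene, a shift of +1.5 kcal/mol with the change of medium.

Among the steps counted for the class, 341 in all, the shifts centre on a median of +1.2 kcal/mol, with eight of ten inside +0.8 kcal/mol to +1.7 kcal/mol; this step belongs to those counted and lies within that span.

Should a further step of the class come up, to get the barrier in the conductor-like model of toluene, add 1.2 kcal/mol to the one in the gas phase, plus or minus 0.5 kcal/mol, the farthest that the span runs from its median; the margin speaks of the shift alone and leaves open whether the continuum model is right.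

Taking this step as the case, 5.6 kcal/mol plus 1.2 kcal/mol is 6.8 kcal/mol, beside 7.1 kcal/mol computed in the conductor-like model of toluene; the two lie 0.3 kcal/mol apart, inside the margin; the barrier in the gas phase, left as it is, lies 1.5 kcal/mol from the value computed in the conductor-like model of toluene.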